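We read the groups off the board first, in `C[C:7]1=[N+:9]([O-:3])CCC1.COC[C:5]#[C:8]C>>COC[C:5]1=[C:8](C)[C@:7]2(C)CCC[N:9]2[O:3]1`. C7 carries a methyl group and belongs to a five-membered ring with N9. N9 bears O3, with a formal positive charge on N9 and a formal negative charge on O3. On the other partner, C5 carries a methoxymethyl group and C8 carries a methyl group. Two bonds form, C7-C8 and O3-C5, while C7-N9 drops to a single bond and C8-C5 is drawn double in the product.

As drawn, from left to right, this step is a 1,3-dipolar cycloaddition of a nitrone to an alkyne.

What should we make of the climb from the structures alone? The forecaster reasoned that the methyl group on C7 would cost something, since C7 would become a quaternary centre. It thought the alkyne unactivated, and it judged that the ether oxygen would give the triple bond little electronic push. One would also expect bending the linear alkyne into a ring to cost energy. A concerted path with good orbital overlap should offset part of that cost. For the far end, the forecaster reasoned that two new single bonds would replace two pi bonds, and that the fused product should still lie well downhill.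

Now we need an energy scale. Here the level is ωB97M-V/def2-TZVP//B3LYP-D3(BJ)/def2-SVP in the gas phase, energies are told in electronic energy and a barrier is measured from the separated molecules, save where something else is named. On that footing the saddle point stands at a barrier of 14.4 kcal/mol in electronic energy above the separated molecules at ωB97M-V/def2-TZVP//B3LYP-D3(BJ)/def2-SVP in the gas phase. The blind forecast of 20.0 kcal/mol for the barrier in electronic energy above the separated molecules at ωB97M-V/def2-TZVP//B3LYP-D3(BJ)/def2-SVP in the gas phase proved 5.6 kcal/mol too high.

Let us walk through the other kinds of energy for this same saddle point. Zero-point energy comes in at the start of that walk, giving a barrier of 15.7 kcal/mol in electronic energy with zero-point energy above the separated molecules at ωB97M-V/def2-TZVP//B3LYP-D3(BJ)/def2-SVP in the gas phase. Enthalpy comes next, with a barrier of 14.9 kcal/mol in enthalpy above the separated molecules at ωB97M-V/def2-TZVP//B3LYP-D3(BJ)/def2-SVP in the gas phase. The free energy brings us to a barrier of 29.9 kcal/mol in free energy (harmonic, 1 atm) above the separated molecules at ωB97M-V/def2-TZVP//B3LYP-D3(BJ)/def2-SVP in the gas phase.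

The soft vibrations need a word here. The treatment after Grimme gives each vibration an entropy between that of a harmonic oscillator and that of a free rotor, the closer to the rotor the softer the vibration, while zero-point energy and enthalpy stay harmonic. Treated that way, the step has a barrier of 29.9 kcal/mol in free energy (low modes after Grimme, 1 atm) above the separated molecules at ωB97M-V/def2-TZVP//B3LYP-D3(BJ)/def2-SVP in the gas phase.

The standard state is the remaining choice on our board. The harmonic treatment there gives a barrier of 28.0 kcal/mol in free energy (harmonic, 1 M) above the separated molecules at ωB97M-V/def2-TZVP//B3LYP-D3(BJ)/def2-SVP in the gas phase. The Grimme treatment stands at a barrier of 28.0 kcal/mol in free energy (low modes after Grimme, 1 M) above the separated molecules at ωB97M-V/def2-TZVP//B3LYP-D3(BJ)/def2-SVP in the gas phase.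

Where does the step lead? The path closes with a reaction energy of -36.9 kcal/mol in electronic energy between the minima at the two ends of the path at B3LYP-D3(BJ)/def2-SVP in the gas phase. We then have a reaction energy of -40.1 kcal/mol in electronic energy between the minima at the two ends of the path at ωB97M-V/def2-TZVP//B3LYP-D3(BJ)/def2-SVP in the gas phase. The calculation also holds a reaction energy of -46.4 kcal/mol in electronic energy between the separate, relaxed molecules of the two sides at ωB97M-V/def2-TZVP//B3LYP-D3(BJ)/def2-SVP in the gas phase. As to that last value, the blind forecast of -40.0 kcal/mol for the reaction energy in electronic energy between the separate, relaxed molecules of the two sides at ωB97M-V/def2-TZVP//B3LYP-D3(BJ)/def2-SVP in the gas phase proved 6.4 kcal/mol too high.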